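Two bonds have to break in `CC[n:9]1[n:7][c:5](-c2ccc(Cl)cc2)[o:3][c:8]1=O>>CC[N-:9][N+:7]#[C:5]c1ccc(Cl)cc1.O=[C:8]=[O:3]`: C5-O3 and N9-C8. Both lie in the five-membered ring of the reactant, whose atoms run N9, N7, C5, O3, C8. N9 bears the ethyl group, C5 a chlorophenyl group, and C8 an exocyclic oxygen. As drawn, from left to right, this step is a loss of carbon dioxide from a 1,3,4-oxadiazol-2(3H)-one to a nitrile imine. With C5-O3 and N9-C8 broken, C8 departs with O3 and that exocyclic oxygen as carbon dioxide, and C8-O3 rises to a double bond. The remaining fragment holds C5, N7 and N9 in an open chain, drawn with C5-N7 as a triple bond, a positive charge on N7 and a negative charge on N9. Two molecules come out of one ring. What does this cost? How high is the saddle point above the reactant, how much energy separates the two sides, and by how much do these figures differ from one level of theory to another? The saddle point and the minima on both sides were optimised at B3LYP-D3(BJ)/def2-SVP; each other level named here is a single point on those geometries. The setting, unless another is named: electronic energy, B3LYP-D3(BJ)/def2-SVP, the gas phase, with a barrier measured from the reactant at its lowest located minimum. The step meets a 54.8 kcal/mol barrier above the reactant at its lowest located minimum, in electronic energy at B3LYP-D3(BJ)/def2-SVP in the gas phase. Its two sides are separated by a reaction energy that comes to 49.9 kcal/mol between the separate, relaxed molecules of the two sides, in electronic energy at B3LYP-D3(BJ)/def2-SVP in the gas phase. Now the single points. The first gives a 59.3 kcal/mol barrier above the reactant at its lowest located minimum, in electronic energy at M06-2X/def2-TZVP//B3LYP-D3(BJ)/def2-SVP in the gas phase. For the two sides it gives a reaction energy that comes to 51.7 kcal/mol between the separate, relaxed molecules of the two sides, in electronic energy at M06-2X/def2-TZVP//B3LYP-D3(BJ)/def2-SVP in the gas phase. Going from B3LYP-D3(BJ)/def2-SVP to M06-2X/def2-TZVP//B3LYP-D3(BJ)/def2-SVP, in electronic energy in the gas phase, raises the barrier, counted from the reactant at its lowest located minimum, by 4.5 kcal/mol. The next level keeps that basis set and takes another functional, and the step now meets a 60.7 kcal/mol barrier above the reactant at its lowest located minimum, in electronic energy at ωB97M-V/def2-TZVP//B3LYP-D3(BJ)/def2-SVP in the gas phase. The two sides stand apart by a reaction energy that comes to 53.4 kcal/mol between the separate, relaxed molecules of the two sides, in electronic energy at ωB97M-V/def2-TZVP//B3LYP-D3(BJ)/def2-SVP in the gas phase. Going from B3LYP-D3(BJ)/def2-SVP to ωB97M-V/def2-TZVP//B3LYP-D3(BJ)/def2-SVP, in electronic energy in the gas phase, raises the barrier, counted from the reactant at its lowest located minimum, by 5.9 kcal/mol. The last level has another functional and another basis set as well, and it yields a 58.3 kcal/mol barrier above the reactant at its lowest located minimum, in electronic energy at ωB97X-D/6-311+G(d,p)//B3LYP-D3(BJ)/def2-SVP in the gas phase. Between the two sides it yields a reaction energy that comes to 49.7 kcal/mol between the separate, relaxed molecules of the two sides, in electronic energy at ωB97X-D/6-311+G(d,p)//B3LYP-D3(BJ)/def2-SVP in the gas phase. Going from B3LYP-D3(BJ)/def2-SVP to ωB97X-D/6-311+G(d,p)//B3LYP-D3(BJ)/def2-SVP, in electronic energy in the gas phase, raises the barrier, counted from the reactant at its lowest located minimum, by 3.5 kcal/mol.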